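In `Clc1cc[n:9]cc1` the ring nitrogen N9 bears no substituent, and a chlorine sits on the ring carbon opposite it. The ring of this molecule holds six atoms, five carbons and one nitrogen. In `CC[C@@H:7](C)[Cl:5]` the carbon C7 bears a hydrogen, a methyl group, an ethyl group and the chlorine Cl5. The step is drawn as `Clc1cc[n:9]cc1.CC[C@@H:7](C)[Cl:5]>>CC[C@H:7](C)[n+:9]1ccc(Cl)cc1.[Cl-:5]`. As drawn, from left to right, this step is a Menshutkin-type alkylation of an azine at nitrogen by an alkyl halide. Two bonds change: N9-C7 forms and C7-Cl5 breaks. The neutral pair on the left gives a cation with a positive formal charge on N9, together with a free chloride.

From these structures the forecaster reasoned that the ring chlorine would make the nitrogen lone pair less available, so that the nucleophile should be moderate. The methyl and ethyl groups on C7 were expected to hinder attack from the back side, and chloride was thought to be an ordinary leaving group. The polar continuum should help a little. The forecaster judged that the barrier would be set by these effects together. The forecaster reasoned that C7 would have to build up positive character to accept a weak donor, so C7-Cl5 should change ahead of N9-C7. The forecaster argued that a step creating charge separation should be uphill, so the transition state should lie late. A single saddle with no intermediate was expected, so the path should run in one stage.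

For the energies along the path, the level is B3LYP-D3(BJ)/ma-def2-SVP (with p functions on hydrogen) in a conductor-like polarizable continuum model of acetonitrile and the energies are given in electronic energy, unless something else is named; a barrier is counted from the complex of the two partners; the geometries were optimised in that medium too. By bond order is meant the Wiberg bond order in the IAO basis, by charge the IAO charge. The two bonds to watch on the climb are N9-C7 and C7-Cl5: 25% into the stretch of the path in which the bonds change, the electronic energy at B3LYP-D3(BJ)/ma-def2-SVP (with p functions on hydrogen) in a conductor-like polarizable continuum model of acetonitrile stands at 15.6 kcal/mol above the complex of the two partners; N9-C7 is 2.54 Å long (bond order 0.09), C7-Cl5 is 2.28 Å long (0.58).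

Where does the transition state lie? The transition state lies at 42% of the stretch of the path in which the bonds change. The computed climb to that point is a 17.7 kcal/mol barrier in electronic energy above the complex of the two partners at B3LYP-D3(BJ)/ma-def2-SVP (with p functions on hydrogen) in a conductor-like polarizable continuum model of acetonitrile. Beside it stands a 24.9 kcal/mol barrier in electronic energy above the complex of the two partners at ωB97M-V/def2-TZVP//B3LYP-D3(BJ)/ma-def2-SVP (with p functions on hydrogen) in a conductor-like polarizable continuum model of acetonitrile. The blind forecast of 28.0 kcal/mol for the barrier in electronic energy above the complex of the two partners at B3LYP-D3(BJ)/ma-def2-SVP (with p functions on hydrogen) in a conductor-like polarizable continuum model of acetonitrile came out 10.3 kcal/mol too high. The blind forecast that the transition state would be late does not hold: judged by how far the bond changes have come, the transition state is central.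

Do N9-C7 and C7-Cl5 change together or one after the other? C7-Cl5 is half changed at 35% of the stretch of the path in which the bonds change, and N9-C7 is half changed at 63% of that stretch. The blind forecast that C7-Cl5 would change before N9-C7 along the path holds: along the path N9-C7 lags behind C7-Cl5. Now the shape of the path: the forecast that the path would run in one stage holds: the path has a single stage.

Beyond the saddle point, N9-C7 and C7-Cl5 come up once more: 96% into the stretch of the path in which the bonds change, the electronic energy at B3LYP-D3(BJ)/ma-def2-SVP (with p functions on hydrogen) in a conductor-like polarizable continuum model of acetonitrile stands at 3.4 kcal/mol below the complex of the two partners; N9-C7 is 1.70 Å long (bond order 0.79), C7-Cl5 is 3.11 Å long (0.02). The point at 96% of that stretch is not the path's end: its energy stands 16.1 kcal/mol above the minimum at the product end of the path. The calculation gives a reaction energy of -19.5 kcal/mol in electronic energy between the minima at the two ends of the path at B3LYP-D3(BJ)/ma-def2-SVP (with p functions on hydrogen) in a conductor-like polarizable continuum model of acetonitrile. At this level and between these minima, the forecast that the step would be uphill does not hold. With the geometries unchanged, a better level, ωB97M-V/def2-TZVP, gives this step a reaction energy of -12.3 kcal/mol.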